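One group separates the two structures. In `CC(C)(C)[C:1]([CH2:2][O:5][CH:4]=[CH2:7])=[CH2:3]` the atom C1 carries a tert-butyl group; in `FC(F)(F)[C:1]([CH2:2][O:5][CH:4]=[CH2:7])=[CH2:3]` the same atom carries a trifluoromethyl group. Everything else is alike: an allyl part made of C2, C1 and C3, joined through O5 to a vinyl part made of C4 and C7.

Where does the varied group sit relative to the bonds that change? C1 is the middle carbon of the allyl part. It takes part in neither C7-C3, the new bond, nor O5-C2, the bond that breaks. It stands next to both, being bonded to C3 on one side and to C2 on the other. In both members the reacting atoms form a ring of six atoms at the transition state, in the boat shape. The tert-butyl member goes as `CC(C)(C)[C:1]([CH2:2][O:5][CH:4]=[CH2:7])=[CH2:3]>>CC(C)(C)[C:1](=[CH2:2])[CH2:3][CH2:7][CH:4]=[O:5]`.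

What does the exchange on C1 do to the barrier? What does it do to the two bonds beside it? What does it do to the energy of the step as a whole?

The barrier comes first, and for it a convention is needed: energies are given in electronic energy at ωB97M-V/def2-TZVP//B3LYP-D3(BJ)/def2-SVP in the gas phase, unless something else is named, and a barrier is counted from the reactant at its lowest located minimum. The computed result is that from the tert-butyl member to the trifluoromethyl member the barrier in electronic energy above the reactant at its lowest located minimum at ωB97M-V/def2-TZVP//B3LYP-D3(BJ)/def2-SVP in the gas phase goes down by 2.2 kcal/mol, from 38.4 kcal/mol to 36.2 kcal/mol.

Now the transition states, one bond at a time. C2 is a neighbour of C1 and gives up its bond to oxygen. How long is O5-C2 in each member? In the optimised structures, O5-C2 at the transition state of the tert-butyl member, 1.99 Å, is longer than that bond at the transition state of the trifluoromethyl member, 1.87 Å.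

How far has that bond come in its change? A definition is due here: by bond order is meant the Wiberg bond order in the IAO basis, at B3LYP-D3(BJ)/def2-SVP. By this count, the share of its change in bond order that O5-C2 has made at the transition state of the trifluoromethyl member, 51%, is smaller than that at the transition state of the tert-butyl member, 59%.

How does the other bond stand by the same count? For one member, C7-C3 stands at 30% of its change in bond order at the transition state of the tert-butyl member, and at the transition state of the tert-butyl member, C7-C3 is less advanced than O5-C2. For the other member, C7-C3 stands at 35% of its change in bond order at the transition state of the trifluoromethyl member.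

Where along the path does the saddle point lie? On this point the calculation finds that the transition state is central in both members.

Where does the step end? Between the two sides, the reaction energy in electronic energy between the separate, relaxed molecules of the two sides at ωB97M-V/def2-TZVP//B3LYP-D3(BJ)/def2-SVP in the gas phase for the tert-butyl member, -17.2 kcal/mol, and that for the trifluoromethyl member, -18.0 kcal/mol, are about the same.

What remains is the distance between C3, the other neighbour of C1, and C7. As for its length, C7-C3 at the transition state of the trifluoromethyl member, 2.31 Å, is shorter than that bond at the transition state of the tert-butyl member, 2.43 Å.

Which C7-C3 distance goes with which barrier in this pair?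

In this pair the lower barrier in electronic energy above the reactant at its lowest located minimum at ωB97M-V/def2-TZVP//B3LYP-D3(BJ)/def2-SVP in the gas phase goes with the shorter C7-C3 distance at the transition state.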